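Notes to self on the methyl shift in `C=[C:3]([CH3:8])/[N:9]=[NH+:6]\[C-:5](C)C`, which gives `C=C=NNC(C)(C)C`.

The forecaster thought at once of an intramolecular migration of a methyl group. As drawn, C8 is the methyl carbon on C3, and C5 is the carbon with the formal negative charge, next to the protonated nitrogen N6. C8-C3 breaks and C5-C8 forms, so the methyl carbon leaves one end of the chain C3, N9, N6, C5 and arrives at the other. With labels the step reads `C=[C:3](/[N:9]=[NH+:6]\[C-:5](C)C)[CH3:8]>>C=[C:3]=[N:9][NH:6][C:5](C)(C)[CH3:8]`. The product is drawn without formal charges, and C5 ends up carrying three methyl groups.

Now the reasoning behind the guesses. The forecaster reasoned that moving a saturated carbon should be costly in itself, since the migrating atom was thought to have no lone pair or pi system to support a bridging bond. Against that cost it expected a strong pull toward the product, since the charge separation of the reactant would be gone in the neutral product. The forecaster pictured help from both ends: the lone pair on C5 would push toward the incoming methyl, and the conjugated nitrogen fragment would take up the electron density set free at C3. The forecaster also argued that a cyclic arrangement of the five atoms would cost less than a shift between neighbouring atoms would. Weighing these, it expected a barrier that would be moderate and not prohibitive. On the geometry, the forecaster reasoned that a strongly exothermic step, with charge neutralisation expected to begin as soon as C5 starts to bond to C8, should have an early transition state. So it expected the bond to C3 to be only somewhat stretched and the bond to C5 to be still long.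

Then the calculation, geometry before energy. The bond that has to go starts out ordinary: the optimised reactant has C8-C3 at 1.52 Å at the reactant end of the path. At the saddle point the same contact appears as C8-C3 at 2.09 Å at the transition state. For this bond, the forecast of 1.92 Å for C8-C3 came out 0.17 Å too short. On the other side of the methyl carbon, the saddle point shows C5-C8 at 2.14 Å, and the finished bond is C5-C8 at 1.54 Å at the product end of the path. The blind forecast of 2.30 Å for C5-C8 at the transition state came out 0.16 Å too long. Side by side, C5-C8 at the transition state, 2.14 Å, is longer than C8-C3, 2.09 Å.

How far have the bonds come at that point? A convention to keep in mind for these notes: the charges are IAO charges and the bond orders are of Wiberg's kind, in the IAO basis, at B3LYP-D3(BJ)/def2-SVP. The methyl carbon is bound to both ends, with C5-C8 with a bond order of 0.47 at the transition state and C8-C3 with a bond order of 0.44. As shares of the whole change, C5-C8 has made 47% of its change in bond order, and C8-C3 has made 56% of its change in bond order. The chain between the two ends takes part too: the computed structure has C5-N6 with a bond order of 1.22 and N9-C3 with a bond order of 1.61. For the shape of the path, along the path the bonds change in one stage. The average is worth writing down as well: the two forming and breaking bonds have made 52% of their change in bond order on average at the transition state. On where the saddle point lies, the blind forecast that the transition state would be early does not hold: the saddle point is central.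

Charges, reactant beside saddle point for each atom. The migrating carbon goes from C8 with a charge of -0.40 e at the reactant end of the path to C8 with a charge of -0.47 e at the transition state. The receiving carbon is C5 with a charge of 0.04 e at the reactant end of the path and then C5 with a charge of 0.13 e at the transition state. The carbon that is left is C3 with a charge of 0.11 e at the reactant end of the path and C3 with a charge of 0.11 e at the transition state.

Last the energies, and the convention for them: energies are given in electronic energy at ωB97M-V/def2-TZVP//B3LYP-D3(BJ)/def2-SVP in the gas phase, unless something else is named, and a barrier is counted from the minimum at the reactant end of the path. From one end of the path to the other, the step comes with a -12.3 kcal/mol reaction energy in electronic energy between the minima at the two ends of the path at ωB97M-V/def2-TZVP//B3LYP-D3(BJ)/def2-SVP in the gas phase. For the height of the saddle point I have three levels on one geometry. The level of the geometry itself yields a 50.0 kcal/mol barrier in electronic energy above the minimum at the reactant end of the path at B3LYP-D3(BJ)/def2-SVP in the gas phase. A single point on that geometry brings a 50.1 kcal/mol barrier in electronic energy above the minimum at the reactant end of the path at M06-2X/def2-TZVP//B3LYP-D3(BJ)/def2-SVP in the gas phase. The value to remember for the methyl shift is a 48.8 kcal/mol barrier in electronic energy above the minimum at the reactant end of the path at ωB97M-V/def2-TZVP//B3LYP-D3(BJ)/def2-SVP in the gas phase. Against that value, the blind forecast of 27.0 kcal/mol for the barrier in electronic energy above the minimum at the reactant end of the path at ωB97M-V/def2-TZVP//B3LYP-D3(BJ)/def2-SVP in the gas phase came out 21.8 kcal/mol too low.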